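The bonds to be made and broken in `C[C:1](C)([C:5]#[CH:9])[O:3][S@:6](=O)C1CCC1>>C[C:1](C)=[C:5]=[CH:9][S:6](=O)(C1CCC1)=[O:3]` are C9-S6, which forms, and C1-O3, which breaks. The step drawn here, read from left to right, is a [2,3] rearrangement of a propargyl sulfinate to an allenyl sulfone. The reactant is a sulfinate ester in which O3 links the tertiary carbon C1 to the sulfur S6. C1 carries two methyl groups and the alkyne carbon C5, whose triple bond runs to the terminal carbon C9, which bears one hydrogen. S6 is a stereocentre as drawn; besides O3 it bears a second oxygen, doubly bonded, and a cyclobutyl ring of four carbons. At the saddle point the reacting atoms C1, C5, C9, S6 and O3 form a ring of five atoms. The product is an allene: C5-C1 rises to a double bond, C9-C5 is a double bond in place of the triple bond, and O3-S6 rises to a double bond. C9 now bears S6 beside its hydrogen, and S6 is a sulfone sulfur with two doubly bonded oxygens. Both barriers are electronic energies in the gas phase, counted from the reactant at its lowest located minimum, on geometries from B3LYP-D3(BJ)/def2-SVP. At B3LYP-D3(BJ)/def2-SVP this step's barrier is 30.2 kcal/mol, at B3LYP-D3(BJ)/def2-TZVP 23.9 kcal/mol: a move by -6.3 kcal/mol. Over 85 steps of the class, computed alike, that change has a median of -6.2 kcal/mol; its middle eight tenths run from -7.2 kcal/mol to -5.6 kcal/mol: this step lies inside that span. For a next step computed alike expect the barrier at B3LYP-D3(BJ)/def2-TZVP within 1.0 kcal/mol of its barrier at B3LYP-D3(BJ)/def2-SVP plus the class's median: the sum lay that near in eight of ten or more of the steps counted. Before anything is added, this step's two barriers stand 6.3 kcal/mol apart; the sum with the median is 24.0 kcal/mol, 0.1 kcal/mol the distance left: within the allowance. This step is not among the 85 steps counted.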